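`O=S(c1ccc(Cl)cc1)(N1[C@H](c2cccc(F)c2)CCC[C@@H]1C1(O[C:1]([N:5]2[CH2:3][C@H:12]([CH3:2])[NH:10][C@@H:7]([CH3:4])[CH2:8]2)=[O:11])CC1)=[O:6]`

A: Start with the rings. A piperidine sits at the centre. Its nitrogen bears a sulfonyl group that leads to a para-chlorophenyl ring, and the carbons on either side of that nitrogen hold a meta-fluorophenyl ring and a cyclopropane. One cyclopropane carbon carries the single-bonded oxygen of a carbamate, whose carbon C1 joins N5 of a piperazine. `O=S(c1ccc(Cl)cc1)(N1[C@H](c2cccc(F)c2)CCC[C@@H]1C1(O[C:1]([N:5]2[CH2:3][C@H:12]([CH3:2])[NH:10][C@@H:7]([CH3:4])[CH2:8]2)=[O:11])CC1)=[O:6]`

B: Both energies and geometries were obtained with the neural network potential OrbMol v2. Which part moves?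

A: The step is a piperazine ring passing out of its chair.

B: Then I read the ring as C12-C3-N5-C8-C7-N10, closed by a bond from N10 back to C12. C12 holds the methyl group C2, C7 holds the methyl group C4, N10 holds H10, and N5 holds the carbamate, with O11 on C1. Where do these groups stand at the start?

A: C2 on C12 is axial, C4 on C7 is equatorial and H10 on N10 is equatorial in the starting chair. The path starts from this chair, which need not be the lower one.

B: What shape does the ring reach?

A: The ring starts as a chair and finishes as a twist-boat. The total pucker of the ring moves from 0.56 Å through 0.51 Å at the saddle point to 0.72 Å.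

B: The sulfonyl oxygen O6 sits on the sulfur, at the far end of a chain from N5 through C1, the carbamate oxygen, the cyclopropane, and the piperidine carbon and nitrogen. Does H10 on N10 come near O6 as the ring folds?

A: The distance H10···O6 comes to 2.9 Å in the transition structure, against 4.9 Å in the chair and 2.3 Å in the twist-boat.

B: Does N5 stay in one plane with its neighbours?

A: The departure from flat about N5-C1 measures about 10° at the transition state.

B: Which level of theory stands behind these geometries?

A: The potential mimics ωB97M-V/def2-TZVPD.

B: And what does the ring pay for the trip?

A: Gas-phase electronic energy is meant, measured from the first minimum, unless said otherwise. The path crosses a saddle point 8.9 kcal/mol above the start in electronic energy, and the thermal correction gives 9.4 kcal/mol as the free energy of activation at 298 K (low modes treated after Grimme). A single initial conformer lies behind the barrier.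

B: Where does the path come to rest?

A: The step ends 2.3 kcal/mol above its start in electronic energy. In free energy at 298 K the end lies at 2.4 kcal/mol against the start. Add 6.6 kcal/mol in electronic energy for the reverse step.

B: And beyond the twist-boat?

A: The step stops short of the opposite chair, which was not computed.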